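As drawn, `COC(=O)[C:9]#[N+:5][N-:2]C` carries a methyl ester group on C9 and a methyl group on N2, with N5 between them bearing the formal positive charge and N2 the negative one. Its partner `N#C[C:3]#[CH:8]` has a cyano group on C3 and a lone hydrogen on C8. In `COC(=O)[c:9]1[n:5][n:2](C)[cH:8][c:3]1C#N` the bonds C9-C3 and N2-C8 are new bonds, and a ring of five atoms is closed in the same step.

From these structures the forecaster reasoned that the cyano group would make the alkyne a good acceptor toward the filled frontier orbital of the dipole. The forecaster thought that the ester on the dipole carbon would weaken the dipole's donor character somewhat, so that the barrier should not be as small as with a donor-substituted dipole. It reasoned that the climb should still be gentler than for an alkyne without such a group. For the reaction energy, the forecaster argued that two new sigma bonds and a stabilised pyrazole ring should release a great deal of energy.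

One convention must be fixed at this point: what follows is electronic energy at ωB97M-V/def2-TZVP on geometries from B3LYP-D3(BJ)/def2-SVP in the gas phase wherever nothing else is named, with each barrier counted from the separated molecules. For the saddle point the calculation finds a barrier of 5.7 kcal/mol in electronic energy above the separated molecules at ωB97M-V/def2-TZVP//B3LYP-D3(BJ)/def2-SVP in the gas phase. The blind forecast of 12.0 kcal/mol for the barrier in electronic energy above the separated molecules at ωB97M-V/def2-TZVP//B3LYP-D3(BJ)/def2-SVP in the gas phase came out 6.3 kcal/mol too high. The energy of the whole step comes out as a reaction energy of -118.3 kcal/mol in electronic energy between the separate, relaxed molecules of the two sides at ωB97M-V/def2-TZVP//B3LYP-D3(BJ)/def2-SVP in the gas phase. On this second quantity, the blind forecast of -80.0 kcal/mol for the reaction energy in electronic energy between the separate, relaxed molecules of the two sides at ωB97M-V/def2-TZVP//B3LYP-D3(BJ)/def2-SVP in the gas phase came out 38.3 kcal/mol too high.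

The same saddle point can be quoted in other kinds of energy. Taking the vibrational ground level into account, going from electronic energy to electronic energy with zero-point energy at B3LYP-D3(BJ)/def2-SVP in the gas phase moves the barrier, counted from the separated molecules, by 0.6 kcal/mol, which counts as about the same. The enthalpy of activation is the difference in enthalpy between the transition state and its reference, that is, the electronic energy with zero-point and thermal terms added on both sides. For this step, going from electronic energy to enthalpy at B3LYP-D3(BJ)/def2-SVP in the gas phase moves the barrier, counted from the separated molecules, by 0.1 kcal/mol, which counts as about the same. The free energy is a different matter: going from electronic energy to free energy (harmonic, 1 atm) at B3LYP-D3(BJ)/def2-SVP in the gas phase raises the barrier, counted from the separated molecules, by 11.5 kcal/mol. The resulting figure is a barrier of 17.1 kcal/mol in free energy (harmonic, 1 atm) above the separated molecules at ωB97M-V/def2-TZVP//B3LYP-D3(BJ)/def2-SVP in the gas phase. With the low modes treated after Grimme, the step has a barrier of 17.6 kcal/mol in free energy (low modes after Grimme, 1 atm) above the separated molecules at ωB97M-V/def2-TZVP//B3LYP-D3(BJ)/def2-SVP in the gas phase. Changing the standard state of the harmonic value leaves a barrier of 15.2 kcal/mol in free energy (harmonic, 1 M) above the separated molecules at ωB97M-V/def2-TZVP//B3LYP-D3(BJ)/def2-SVP in the gas phase, and both changes applied at once leave a barrier of 15.7 kcal/mol in free energy (low modes after Grimme, 1 M) above the separated molecules at ωB97M-V/def2-TZVP//B3LYP-D3(BJ)/def2-SVP in the gas phase.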